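The discussion of this case can start from the substituents on the reacting atoms, as drawn. In `CN(C)C(=O)[CH:9]=[N+:4]=[N-:6]`, C9 carries one hydrogen and the carbonyl carbon of the dimethylamide group, and it is joined to N4, which is joined in turn to the terminal nitrogen N6. The formal charges lie on these two nitrogens, positive on N4 and negative on N6. In `CCO[C:1]#[CH:5]`, C1 carries the ethoxy group through its oxygen, while C5, at the other end of the triple bond, carries a hydrogen. The reaction as drawn is `CN(C)C(=O)[CH:9]=[N+:4]=[N-:6].CCO[C:1]#[CH:5]>>CCO[C:1]1=[CH:5][N:6]=[N:4][C@@H:9]1C(=O)N(C)C`.

As drawn, from left to right, this step is a 1,3-dipolar cycloaddition of a diazo compound to an alkyne.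

Two bonds form, C9-C1 and N6-C5, so a ring of five atoms closes through C1, C5, N6, N4 and C9. C9-N4, drawn double in the diazo compound, drops to a single bond. C1-C5 is drawn triple in the alkyne and double in the ring. The ethoxy group stays on C1 and the dimethylamide group stays on C9, which now bears four different groups. C5 keeps its hydrogen, and N4 and N6 stand side by side in the ring, with N6 bonded to C5 and N4 bonded to C9.

The path can be followed through the two new bonds. By bond order is meant the Wiberg bond order in the IAO basis, by charge the IAO charge. The setting, unless another is named: electronic energy, B3LYP-D3(BJ)/def2-SVP, the gas phase, with a barrier measured from the complex of the two partners. The atoms to look at are C9 and C1 on one side of the ring, N6 and C5 on the other. 1% into the stretch of the path in which the bonds change, the electronic energy at B3LYP-D3(BJ)/def2-SVP in the gas phase stands at 14.6 kcal/mol above the complex of the two partners; C9-C1 is 2.56 Å long (bond order 0.06), N6-C5 is 2.59 Å long (0.05).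

Where on the path does the transition state lie? The transition state lies at 31% of the stretch of the path in which the bonds change. At the saddle point the same four atoms are the ones to look at. 31% into the stretch of the path in which the bonds change, the electronic energy at B3LYP-D3(BJ)/def2-SVP in the gas phase stands at 23.4 kcal/mol above the complex of the two partners; C9-C1 is 2.20 Å long (bond order 0.31), N6-C5 is 2.31 Å long (0.27).

How high does that saddle point stand? In the calculation the step has a 23.4 kcal/mol barrier above the complex of the two partners, in electronic energy at B3LYP-D3(BJ)/def2-SVP in the gas phase. Beside it stands a 25.2 kcal/mol barrier above the complex of the two partners, in electronic energy at ωB97M-V/def2-TZVP//B3LYP-D3(BJ)/def2-SVP in the gas phase.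

How far have the two forming bonds come at the transition state? Early or late is judged here by the bond orders: on average the two forming bonds have come 28% of their way at the transition state (early under 40%, late over 60%), which makes it early; the place on the way, in per cent of the stretch, is a second measure. The path runs in one stage.

Past the saddle point, C9-C1 and N6-C5 are again the bonds to look at. 97% into the stretch of the path in which the bonds change, the electronic energy at B3LYP-D3(BJ)/def2-SVP in the gas phase stands at 33.1 kcal/mol below the complex of the two partners; C9-C1 is 1.53 Å long (bond order 0.96), N6-C5 is 1.57 Å long (1.01). At 97% of that stretch the path is not yet at its end: the energy there lies 10.9 kcal/mol above the minimum at the product end of the path. The calculation gives a reaction energy that comes to -44.0 kcal/mol between the minima at the two ends of the path, in electronic energy at B3LYP-D3(BJ)/def2-SVP in the gas phase.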